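Start with what sits on the reacting atoms. The dipole `Cl[C:9]#[N+:1][O-:4]` is a row of three reacting atoms: C9, which carries a chlorine, then N1, then the terminal oxygen O4 with its formal negative charge. The alkene `C[C:5](C)=[CH:3]Cl` is unevenly dressed. C5 holds two methyl groups, while C3 holds one hydrogen and one chlorine. Whichever way the two molecules meet, the product is a ring of five atoms made of C9, N1, O4 and the two alkene carbons, and in both products C5 ends up with four non-hydrogen neighbours.

The fork lies in which end of the dipole meets which end of the alkene. On the chloro-bearing carbon at carbon path, C9-C3 forms and O4-C5 forms, giving `C[C:5]1(C)[O:4][N:1]=[C:9](Cl)[C@H:3]1Cl`, where the two chlorinated carbons are neighbours and the oxygen is bonded to the dimethyl carbon. On the chloro-bearing carbon at oxygen path, C9-C5 forms and O4-C3 forms, giving `C[C:5]1(C)[C:9](Cl)=[N:1][O:4][C@H:3]1Cl`, where C9 is bonded to the dimethyl carbon and the oxygen to the chlorinated one. In both cases the alkene double bond drops to a single bond and the triple bond C9-N1 ends as a double bond.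

From the structures alone, the forecaster reasoned that the carbon end of the dipole is the more demanding end for space. It expected that bringing C9 with its chlorine against the two methyl groups on C5 would be uncomfortable, while the small oxygen should tolerate that carbon. The forecaster argued that the two methyl groups would push the alkene's frontier density toward C3, where the carbon end of the dipole should want to bond. The chlorine on C3 was thought to oppose this only weakly. The forecaster expected that the chloro-bearing carbon at carbon path would have the lower barrier, with the gap expected to come mainly from the space problem at C5.

On conventions, what follows is electronic energy at ωB97M-V/def2-TZVP on geometries from B3LYP-D3(BJ)/def2-SVP in the gas phase wherever nothing else is named, with each barrier counted from the separated molecules. As to the order of the two barriers, the blind forecast that the chloro-bearing carbon at carbon path would have the lower barrier holds: the barrier in electronic energy above the separated molecules at ωB97M-V/def2-TZVP//B3LYP-D3(BJ)/def2-SVP in the gas phase on the chloro-bearing carbon at oxygen path, 12.9 kcal/mol, is higher than that on the chloro-bearing carbon at carbon path, 10.7 kcal/mol. The blind forecast of 3.0 kcal/mol for the gap by which the chloro-bearing carbon at carbon path would lie below the other, both barriers taken in electronic energy above the separated molecules at ωB97M-V/def2-TZVP//B3LYP-D3(BJ)/def2-SVP in the gas phase, came out 0.8 kcal/mol too large, which counts as a hit.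

Set side by side from the common zero, the barrier in electronic energy above the separated molecules at ωB97M-V/def2-TZVP//B3LYP-D3(BJ)/def2-SVP in the gas phase of the chloro-bearing carbon at oxygen path lies 2.2 kcal/mol above that of the chloro-bearing carbon at carbon path. In the calculation's verdict, the chloro-bearing carbon at carbon path is favoured over the chloro-bearing carbon at oxygen path, of the paths computed.

What do the two saddle points look like? In each, the reacting atoms form a ring of five atoms, and the transition state is early in both paths. For the finer detail, charges are IAO charges and bond orders are Wiberg bond orders in the IAO basis, at B3LYP-D3(BJ)/def2-SVP. By these measures the two paths are about the same in the mean share of their change in bond order that the two forming bonds have made, the charge on C9 and the synchronicity, all at the transition state. The alkene carbons and the oxygen are where one can look atom by atom. One saddle point shows a charge of -0.33 e on O4 at the transition state of the chloro-bearing carbon at carbon path, a charge of -0.18 e on C3 and a charge of 0.07 e on C5. Its rival shows a charge of -0.31 e on O4 at the transition state of the chloro-bearing carbon at oxygen path, a charge of 0.02 e on C5 and a charge of -0.14 e on C3.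

How do the products compare in energy? Here the reaction energy in electronic energy between the separate, relaxed molecules of the two sides at ωB97M-V/def2-TZVP//B3LYP-D3(BJ)/def2-SVP in the gas phase on the chloro-bearing carbon at carbon path, -60.5 kcal/mol, and that on the chloro-bearing carbon at oxygen path, -61.0 kcal/mol, are about the same. Finally, at the level used for the geometries themselves, the barrier in electronic energy above the separated molecules at B3LYP-D3(BJ)/def2-SVP in the gas phase on the chloro-bearing carbon at carbon path, 5.8 kcal/mol, is lower than that on the chloro-bearing carbon at oxygen path, 7.1 kcal/mol.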